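Let's start at the reactant end of the path, with every bond as drawn on the left of this reaction: `Brc1ccc(-c2c[c:7]([O:4][CH2:10][CH:11]=[CH2:6])[cH:9][cH:8][cH:2]2)cc1>>Brc1ccc(C2=C[C:7](=[O:4])[C@H:9]([CH2:6][CH:11]=[CH2:10])[CH:8]=[CH:2]2)cc1`.

What do you have on the left? A benzene ring with two substituents. One is a bromophenyl group. The other is an allyl ether: O4 joins ring carbon C7 to the methylene carbon C10, C10 is bonded to C11, and C11 carries a double bond to the terminal carbon C6. Next to C7 in the ring stands C9, which bears a hydrogen, and C9 is followed by C8 and C2.

Now look at the right-hand side. The ring is a cyclohexadienone. C7 carries O4 as a ketone oxygen, and C9 is a saturated ring carbon holding a hydrogen and the allyl chain, now attached through C6. C10 has become the terminal carbon.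

Which bonds must change? C9-C6 forms and O4-C10 breaks. C7-O4, C10-C11 and C8-C2 each rise to a double bond. C11-C6, C9-C7 and C9-C8 each drop to a single bond.

As drawn, from left to right, this step is a Claisen-type [3,3]-sigmatropic rearrangement of an allyl vinyl or allyl aryl ether, sulfide or amine.

That leaves you with three open questions. Where on the path does the transition state lie? How high is it? And do C9-C6 and O4-C10 change together or one after the other?

You need two conventions for the answers. First, barriers are counted from the minimum at the reactant end of the path; unless something else is named they are given in electronic energy, in the gas phase, at B3LYP-D3(BJ)/def2-SVP. Second, by bond order is meant the Wiberg bond order in the IAO basis.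

Take the position of the transition state. The transition state lies at 55% of the stretch of the path in which the bonds change, and judged by how far the bond changes have come, the transition state is central. In the calculation it has a boat shape: C9, C7, O4, C10, C11 and C6 form a ring of six atoms, and C9-C8 and C8-C2 stand outside it.

What do you see in the molecule at that saddle point? Read the bond being made and the bond being broken side by side. At 55% of the stretch of the path in which the bonds change the electronic energy at B3LYP-D3(BJ)/def2-SVP in the gas phase is 37.5 kcal/mol above the minimum at the reactant end of the path, with C9-C6 at 2.26 Å (bond order 0.35), O4-C10 at 2.20 Å (0.25).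

How high is that? In the calculation the climb comes to a 37.5 kcal/mol barrier in electronic energy above the minimum at the reactant end of the path at B3LYP-D3(BJ)/def2-SVP in the gas phase. Beside it stands a 44.5 kcal/mol barrier in electronic energy above the minimum at the reactant end of the path at ωB97M-V/def2-TZVP//B3LYP-D3(BJ)/def2-SVP in the gas phase.

And the sequence of the two bonds? Along the path C9-C6 lags behind O4-C10. You can put a place on each of them: O4-C10 reaches half of its change at 37% of the stretch of the path in which the bonds change, and C9-C6 reaches half of its change at 64% of that stretch.

How many stages does the path have? The path has a single stage.

Now move on past the saddle point and read the same pair of bonds again. At 96% of the stretch of the path in which the bonds change the electronic energy at B3LYP-D3(BJ)/def2-SVP in the gas phase is 24.2 kcal/mol above the minimum at the reactant end of the path, with C9-C6 at 1.71 Å (bond order 0.84), O4-C10 at 2.52 Å (0.03). At 96% of that stretch the path is not yet at its end: the energy there lies 12.9 kcal/mol above the minimum at the product end of the path. The calculation gives an 11.3 kcal/mol reaction energy in electronic energy between the minima at the two ends of the path at B3LYP-D3(BJ)/def2-SVP in the gas phase.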